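Let us put the two molecules on the board and begin with what hangs on the reacting carbons. We take the fluoro member as our drawing: `F[C:6]([CH:4]=[CH2:3])=[CH2:7].CC(=O)/[CH:1]=[CH:2]/Cl>>CC(=O)[C@H:1]1[CH2:7][C:6](F)=[CH:4][CH2:3][C@@H:2]1Cl`. The four-carbon chain of `[CH2:3]=[CH:4][C:6](=[CH2:7])F` runs C3, C4, C6, C7, with one double bond between C3 and C4, a second between C6 and C7, and a single bond between C4 and C6. C6 carries the fluorine, and C3, C4 and C7 carry hydrogen alone. The other molecule, `CC(=O)/[CH:1]=[CH:2]/Cl`, has its double bond between C1 and C2. C1 carries the acetyl group and C2 carries a chlorine atom. This second molecule is the same in all five members.

What has to happen, reading the drawing alone? Two new bonds close the ring, C3-C2 and C7-C1. Nothing breaks outright as drawn. C3-C4, C6-C7 and C2-C1 each drop to a single bond, and C4-C6 rises to a double bond. At the transition state the reacting atoms form a ring of six atoms. The product, `CC(=O)[C@H:1]1[CH2:7][C:6](F)=[CH:4][CH2:3][C@@H:2]1Cl`, is a six-membered ring with its one double bond between C4 and C6, the acetyl group on C1 and the chlorine on C2.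

Now for what differs. One thing changes from member to member, the group on C6, and we write the other four dienes beside the first: `[CH2:3]=[CH:4][C:6](=[CH2:7])C(F)(F)F`, `[CH2:3]=[CH:4][C:6](=[CH2:7])Cl`, `[CH2:3]=[CH:4][C:6](=[CH2:7])C#N` and `[CH2:3]=[CH:4][C:6](=[CH2:7])C`. C6 is itself the end of neither new bond. It stands directly next to C7, the carbon that joins the acetyl-bearing C1, and two bonds away from C3, the carbon that joins the chlorine-bearing C2. The place of the group is the same throughout. We can sort the members by the atom attached to C6. In the fluoro and chloro members a single atom, fluorine or chlorine, sits there. In the trifluoromethyl, cyano and methyl members a carbon sits there, bearing three fluorines, a triply bonded nitrogen and three hydrogens respectively.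

That leaves us with several open questions. How high is the climb for each member? What happens at the transition state itself: how far have the new bonds come, how evenly do they change, and what charge sits on the carbon next to the group? And what about the energy of the whole step?

We begin with the climb, and before any energy goes on the board we fix the convention: the level is ωB97M-V/def2-TZVP//B3LYP-D3(BJ)/def2-SVP in the gas phase and the energies are given in electronic energy, unless something else is named; a barrier is counted from the separated molecules. Starting with the fluoro member, the calculation gives a barrier for the fluoro member of 18.2 kcal/mol in electronic energy above the separated molecules at ωB97M-V/def2-TZVP//B3LYP-D3(BJ)/def2-SVP in the gas phase. Over all five dienes, the lowest barrier in electronic energy above the separated molecules at ωB97M-V/def2-TZVP//B3LYP-D3(BJ)/def2-SVP in the gas phase in the series is 15.6 kcal/mol, for the trifluoromethyl member. Side by side on the board, the barrier in electronic energy above the separated molecules at ωB97M-V/def2-TZVP//B3LYP-D3(BJ)/def2-SVP in the gas phase for the chloro member, 17.3 kcal/mol, and that for the cyano member, 16.7 kcal/mol, are about the same. That leaves the methyl member, with a barrier for the methyl member of 16.8 kcal/mol in electronic energy above the separated molecules at ωB97M-V/def2-TZVP//B3LYP-D3(BJ)/def2-SVP in the gas phase. Between them the five dienes span a range of 2.6 kcal/mol between the lowest and the highest value of the barrier in electronic energy above the separated molecules at ωB97M-V/def2-TZVP//B3LYP-D3(BJ)/def2-SVP in the gas phase in the series.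

Next we look inside the transition state, and a word on conventions comes in here: the charges are IAO charges and the bond orders are of Wiberg's kind, in the IAO basis, at B3LYP-D3(BJ)/def2-SVP. Where on the path does the saddle point stand? The transition state is early in all five members.

How much of the bond-making has happened by then? In the calculation, the two forming bonds have made 35% of their change in bond order on average at the transition state of the fluoro member, and the two forming bonds have made 33% of their change in bond order on average at the transition state of the trifluoromethyl member. The same count says that the two forming bonds have made 35% of their change in bond order on average at the transition state of the chloro member, and that the two forming bonds have made 33% of their change in bond order on average at the transition state of the cyano member. The methyl diene completes the column: the two forming bonds have made 35% of their change in bond order on average at the transition state of the methyl member.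

Which of the two new bonds has come further in the fluoro and methyl members? At the transition state of the fluoro member, C3-C2 is further along than C7-C1, and at the transition state of the methyl member, C3-C2 is further along than C7-C1.

How evenly do the bonds change around the ring? One number per member answers that. The computed structures carry a synchronicity of 0.76 at the transition state of the fluoro member and a synchronicity of 0.83 at the transition state of the trifluoromethyl member. Next to them stand a synchronicity of 0.80 at the transition state of the chloro member, a synchronicity of 0.89 at the transition state of the cyano member and a synchronicity of 0.73 at the transition state of the methyl member.

One atom sits right beside the group that varies. C7 is bonded directly to C6, and it is the carbon that takes up the new bond to C1. What charge does it carry at the saddle point? The optimised structures have C7 with a charge of -0.30 e at the transition state of the fluoro member and C7 with a charge of -0.25 e at the transition state of the trifluoromethyl member. Alongside these we find C7 with a charge of -0.27 e at the transition state of the chloro member, C7 with a charge of -0.23 e at the transition state of the cyano member and C7 with a charge of -0.26 e at the transition state of the methyl member.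

Now we go to the other side of the step, where the ring is complete and both molecules have become one. With fluorine on C6, the calculation assigns a reaction energy for the fluoro member of -48.1 kcal/mol in electronic energy between the separate, relaxed molecules of the two sides at ωB97M-V/def2-TZVP//B3LYP-D3(BJ)/def2-SVP in the gas phase. The trifluoromethyl diene comes with a reaction energy for the trifluoromethyl member of -51.7 kcal/mol in electronic energy between the separate, relaxed molecules of the two sides at ωB97M-V/def2-TZVP//B3LYP-D3(BJ)/def2-SVP in the gas phase. Chlorine on C6 brings a reaction energy for the chloro member of -49.1 kcal/mol in electronic energy between the separate, relaxed molecules of the two sides at ωB97M-V/def2-TZVP//B3LYP-D3(BJ)/def2-SVP in the gas phase. For the cyano group we write down a reaction energy for the cyano member of -49.5 kcal/mol in electronic energy between the separate, relaxed molecules of the two sides at ωB97M-V/def2-TZVP//B3LYP-D3(BJ)/def2-SVP in the gas phase. The last entry on the board is a reaction energy for the methyl member of -49.0 kcal/mol in electronic energy between the separate, relaxed molecules of the two sides at ωB97M-V/def2-TZVP//B3LYP-D3(BJ)/def2-SVP in the gas phase.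

Does the reaction energy go along with the barrier here?

Among the five members, in every pair that differs in both, the lower barrier in electronic energy above the separated molecules at ωB97M-V/def2-TZVP//B3LYP-D3(BJ)/def2-SVP in the gas phase goes with the lower reaction energy between the separate, relaxed molecules of the two sides; in one further pair the barrier differs though the reaction energy does not.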